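The forecaster had what any of us have before setting up a reaction: a drawing. It could see the structures and which bonds change. It could see no energy, no length and no charge from the calculation. The drawing is this: `CC(C)(C)c1cccc[c:6]1-[c:5]1[n:8][o:1][c:3](=O)[o:7]1>>CC(C)(C)c1cccc[c:6]1[N:8]=[C:5]=[O:7].O=[C:3]=[O:1]`.

As drawn, from left to right, this step is a loss of carbon dioxide from a dioxazolone to an isocyanate (the Lossen type).

Read the left side as you would on a whiteboard. The five-membered ring runs C5, N8, O1, C3, O7 and back to C5. C3 carries an oxygen outside the ring. C5 carries the aryl ring through C6, and that aryl ring has a tert-butyl group on the carbon next to C6. Three bonds break, namely C6-C5, N8-O1 and C3-O7, and one forms, C6-N8. The aryl group moves from carbon to nitrogen. C3 and O1 leave as carbon dioxide, and O1-C3 rises to a double bond. C5-O7 rises to a double bond in the isocyanate.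

The forecaster reasoned that N8-O1 was the weakest bond of the ring and that its cleavage would drive the whole event. It reasoned that this bond should be stretched beyond a bonding distance at the transition state. The forecaster expected the aryl shift to lag, with C6-C5 only mildly lengthened, because the shift should finish only once the nitrogen had lost its oxygen. The forecaster thought the aryl ring would ease the migration through a bridged arrangement. It concluded that the barrier should not be extreme. The forecaster reasoned that loss of carbon dioxide and formation of the stable isocyanate should put the transition state before the midpoint. It argued that the long stretch of N8-O1 should keep that point from being truly early. It concluded that the transition state should be central.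

Take the nitrogen-oxygen bond of the ring: the optimised structures have N8-O1 at 1.41 Å at the reactant end of the path and N8-O1 at 1.96 Å at the transition state. The forecast of 1.90 Å for N8-O1 is 0.06 Å shorter than the calculated value and counts as a hit.

Now the bond that ties the aryl group to the ring, where the computed structures have C6-C5 at 1.47 Å at the reactant end of the path and C6-C5 at 1.53 Å at the transition state. The forecast of 1.58 Å for C6-C5 is 0.05 Å longer than the calculated value and counts as a hit.

Two bonds remain. On the carbon dioxide side of the ring the calculation has C3-O7 at 1.38 Å at the reactant end of the path and C3-O7 at 2.02 Å at the transition state. The new bond to nitrogen appears with C6-N8 at 2.14 Å and C6-N8 at 1.39 Å at the product end of the path.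

Lengths alone give a chemist only part of the story, and bond orders and charges fill in the rest. The bond orders are of Wiberg's kind, in the IAO basis and the charges are IAO charges, at B3LYP-D3(BJ)/def2-SVP. The bond order of C6-C5 at the transition state, 0.84, is larger than that of N8-O1, 0.34. The bond order of N8-O1 at the transition state, 0.34, is larger than that of C3-O7, 0.26. The same structure has C6-N8 with a bond order of 0.20 at the transition state, and alongside it stand C5-O7 with a bond order of 1.46 and O1-C3 with a bond order of 1.64.

The two oxygens of the ring carry charge as well. The calculation assigns O7 with a charge of -0.30 e at the reactant end of the path and O7 with a charge of -0.45 e at the transition state. For the other ring oxygen it assigns O1 with a charge of -0.22 e at the reactant end of the path and O1 with a charge of -0.32 e at the transition state.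

How far has each bond come? N8-O1 has covered 66% of the way to its product bond order, and C3-O7 has covered 74% of the way to its product bond order. C6-N8 has covered 18% of the way to its product bond order, and C6-C5 has covered 18% of the way to its product bond order. On average the four forming and breaking bonds stand at 44% of their change in bond order. The blind forecast that the transition state would be central holds: the transition state is central.

Then the sequence of events. Along the path the bonds change in one stage. Within that, along the path N8-O1 changes before C6-C5, and along the path C3-O7 changes before C6-N8.

That leaves the energy of the step. Barriers are counted from the minimum at the reactant end of the path; unless something else is named they are given in electronic energy, in the gas phase, at ωB97X-D/def2-TZVP//B3LYP-D3(BJ)/def2-SVP. The step as a whole comes with a reaction energy of -48.5 kcal/mol in electronic energy between the minima at the two ends of the path at ωB97X-D/def2-TZVP//B3LYP-D3(BJ)/def2-SVP in the gas phase. For the climb itself the calculation gives a 41.3 kcal/mol barrier in electronic energy above the minimum at the reactant end of the path at ωB97X-D/def2-TZVP//B3LYP-D3(BJ)/def2-SVP in the gas phase. The blind forecast of 36.0 kcal/mol for the barrier in electronic energy above the minimum at the reactant end of the path at ωB97X-D/def2-TZVP//B3LYP-D3(BJ)/def2-SVP in the gas phase lies 5.3 kcal/mol under the calculated value.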